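`C[B:9](C)[CH2:1]/[CH:3]=[CH:8]\c1ccncc1`

I start with what sits where. B9 carries two methyl groups and is bonded to C1, a methylene carbon. C1 is joined to C3, C3 is double-bonded to C8, and C8 bears a pyridyl ring. On that double bond, the ring and C1 are cis. I write out the step: `C[B:9](C)[CH2:1]/[CH:3]=[CH:8]\c1ccncc1>>C[B:9](C)[C@@H:8](c1ccncc1)[CH:3]=[CH2:1]`. I read the changes off the two sides. B9-C8 forms and B9-C1 breaks. C1-C3 rises to a double bond, and C3-C8 drops to a single bond. The product has B9 on C8, next to the ring, and C1 is now a terminal methylene.

The step drawn here, read from left to right, is a 1,3-borotropic shift of an allylboron compound.

What would I expect from these structures alone? The forecaster reasoned that the empty p orbital on B9 would let boron reach the far end of the allyl unit. The forecaster reasoned that the allyl carbons should hold the partial charge. The pyridyl ring should help carry negative charge at C8 in the transition state. The forecaster expected a low barrier. For the overall energy, the forecaster reasoned that conjugation between the ring and the double bond should be lost in the product. The forecaster expected that loss to outweigh the relief of the cis arrangement. The step should therefore end mildly uphill.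

Now I need numbers. Unless something else is named, an energy here is an electronic energy at ωB97M-V/def2-TZVP on geometries from B3LYP-D3(BJ)/def2-SVP in the gas phase, and a barrier is counted from the reactant at its lowest located minimum. I begin with the bare climb, where the calculation gives a 13.7 kcal/mol barrier in electronic energy above the reactant at its lowest located minimum at ωB97M-V/def2-TZVP//B3LYP-D3(BJ)/def2-SVP in the gas phase.

The blind forecast of 14.0 kcal/mol for the barrier in electronic energy above the reactant at its lowest located minimum at ωB97M-V/def2-TZVP//B3LYP-D3(BJ)/def2-SVP in the gas phase came out 0.3 kcal/mol too high, which counts as a hit.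

I move one kind of energy at a time. With zero-point energy included, I have a 14.7 kcal/mol barrier in electronic energy with zero-point energy above the reactant at its lowest located minimum at ωB97M-V/def2-TZVP//B3LYP-D3(BJ)/def2-SVP in the gas phase. Enthalpy is next, and I read a 13.8 kcal/mol barrier in enthalpy above the reactant at its lowest located minimum at ωB97M-V/def2-TZVP//B3LYP-D3(BJ)/def2-SVP in the gas phase. Going from electronic energy to enthalpy at B3LYP-D3(BJ)/def2-SVP in the gas phase moves the barrier, counted from the reactant at its lowest located minimum, by 0.1 kcal/mol, which counts as about the same. Then I go to free energy, treated harmonically, and I get a 17.4 kcal/mol barrier in free energy (harmonic, 1 atm) above the reactant at its lowest located minimum at ωB97M-V/def2-TZVP//B3LYP-D3(BJ)/def2-SVP in the gas phase. Going from electronic energy to free energy (harmonic, 1 atm) at B3LYP-D3(BJ)/def2-SVP in the gas phase raises the barrier, counted from the reactant at its lowest located minimum, by 3.7 kcal/mol.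

The low modes need a word. The treatment after Grimme gives each vibration an entropy between that of a harmonic oscillator and that of a free rotor, closer to the rotor the softer the vibration, while zero-point energy and enthalpy stay harmonic. With it, the calculation has a 16.2 kcal/mol barrier in free energy (low modes after Grimme, 1 atm) above the reactant at its lowest located minimum at ωB97M-V/def2-TZVP//B3LYP-D3(BJ)/def2-SVP in the gas phase. Going from electronic energy to free energy (low modes after Grimme, 1 atm) at B3LYP-D3(BJ)/def2-SVP in the gas phase raises the barrier, counted from the reactant at its lowest located minimum, by 2.5 kcal/mol.

The standard state is my last switch. The harmonic treatment shows a 17.4 kcal/mol barrier in free energy (harmonic, 1 M) above the reactant at its lowest located minimum at ωB97M-V/def2-TZVP//B3LYP-D3(BJ)/def2-SVP in the gas phase. The Grimme treatment shows a 16.2 kcal/mol barrier in free energy (low modes after Grimme, 1 M) above the reactant at its lowest located minimum at ωB97M-V/def2-TZVP//B3LYP-D3(BJ)/def2-SVP in the gas phase.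

Where does the step lead? The path ends with a reaction energy of 2.7 kcal/mol in electronic energy between the minima at the two ends of the path at ωB97M-V/def2-TZVP//B3LYP-D3(BJ)/def2-SVP in the gas phase. The geometry level has a reaction energy of 4.2 kcal/mol in electronic energy between the minima at the two ends of the path at B3LYP-D3(BJ)/def2-SVP in the gas phase. I finish with a reaction energy of 2.8 kcal/mol in electronic energy between the separate, relaxed molecules of the two sides at ωB97M-V/def2-TZVP//B3LYP-D3(BJ)/def2-SVP in the gas phase.

The blind forecast of 3.0 kcal/mol for the reaction energy in electronic energy between the separate, relaxed molecules of the two sides at ωB97M-V/def2-TZVP//B3LYP-D3(BJ)/def2-SVP in the gas phase came out 0.2 kcal/mol too high, which counts as a hit.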